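`COc1ccccc1[C:5]1=[C:8](C(F)(F)F)[CH2:3][N:2]=[N:6][CH2:4]1`

For C3-N2 and C4-N6, the two bonds that have to break, the drawing to read is `COc1ccccc1[C:5]1=[C:8](C(F)(F)F)[CH2:3][N:2]=[N:6][CH2:4]1>>COc1ccccc1[C:5]([C:8](C(F)(F)F)=[CH2:3])=[CH2:4].[N:2]#[N:6]`. As drawn, from left to right, this step is a retro-Diels-Alder loss of dinitrogen from a 3,6-dihydropyridazine to a diene. The reactant is a six-membered ring of four carbons and two nitrogens, running C5, C8, C3, N2, N6, C4 and back to C5. N2 and N6 are neighbours joined by a double bond, N2 also bonded to C3 and N6 also bonded to C4. C3 and C4 are both methylene carbons, with two hydrogens each. C5 and C8 share the carbon-carbon double bond of the ring, and neither carries a hydrogen. C5 bears a phenyl ring with a methoxy group on the position beside the point of attachment. C8 bears a trifluoromethyl group. No new bond joins two atoms that are apart in the reactant. The two nitrogens leave as dinitrogen, a molecule of its own, and N6-N2 rises to a triple bond. C3-C8 rises to a double bond. C5-C4 rises to a double bond. C8-C5 drops to a single bond. The other product is an open chain of four carbons, C3, C8, C5 and C4, with a methylene carbon at each end and the trifluoromethyl and methoxyphenyl groups on its two inner carbons. Each barrier stands above the reactant at its lowest located minimum; a solvent model enters by single points alone, on the geometries optimised in the gas phase; all barriers rest on electronic energies from B3LYP-D3(BJ)/def2-SVP. This step's barrier is 11.1 kcal/mol in the gas phase and 12.8 kcal/mol in a conductor-like polarizable continuum model of acetonitrile, and the shift is +1.7 kcal/mol. With 345 steps of this class counted, the median shift of the barrier is +1.9 kcal/mol; eight of ten lie between +0.8 kcal/mol and +2.3 kcal/mol; this step, itself counted, lies within that span. When a further step of the class is taken up, add 1.9 kcal/mol to the value in the gas phase, and the result estimates that step's barrier in the conductor-like model of acetonitrile; that estimate has a margin of 1.1 kcal/mol, the span's greatest distance from the median; such a margin leaves the continuum model's own error aside; the margin of this class is larger than half of its median shift (1.1 kcal/mol against 1.9 kcal/mol): in eight of ten counted steps the barrier shifts the same way, by +0.8 kcal/mol at one end and +2.3 kcal/mol at the other. Worked through for this step, 11.1 kcal/mol plus 1.9 kcal/mol equals 13.0 kcal/mol, while the conductor-like model of acetonitrile gives 12.8 kcal/mol, so that 0.2 kcal/mol lies between the two, inside the margin; without the 1.9 kcal/mol of the rule the gap is 1.7 kcal/mol.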